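Here is today's case, class: `O(C(c1c(cccc1)[O-])=O)Cc1n(c([N+:3](=O)[O-:1])nc1)C.[CH3:4][Br:6]>>O=[N+:3]([O:1][CH3:4])c1n(C)c(COC(c2ccccc2[O-])=O)cn1.[Br-:6]`.

The forecaster reasoned that O1 of the nitro group would be a very poor nucleophile. It reasoned that the positive nitrogen N3 would largely cancel the formal negative charge on O1, and it argued that the imidazole ring would draw density further from the group. What about the phenoxide oxygen? The forecaster assumed that this distant oxygen could not take part directly, and it judged that its charge would ease the step only somewhat. And the departing bromide? The forecaster argued that nothing would stabilise the separation of charge between bromide and the substrate. The only help should come from the attraction between bromide and the cationic nitro region.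

How would you turn that into a barrier? The forecaster reasoned that an electronic part would be joined by a free-energy cost for bringing two separated species together.

Now look at the drawing: O1-C4 forms and C4-Br6 breaks. What would those two bonds look like at the saddle point? Methylation should give a strongly electrophilic centre, so the transition state should be late. The forecaster expected C4-Br6 to be clearly stretched there. It reasoned that a weak donor like O1 would need a fairly short O1-C4 bond to expel bromide, and it expected that bond to stay longer than a finished one.

As drawn, the step is a displacement of halide from an alkyl halide by an anion.

Time for the calculation. OrbMol v2 (a neural network potential) yielded the energies and geometries. Now to the energies: gas-phase free energy (low modes after Grimme, 1 atm and 298 K) is meant, counted from the separate molecules, except where stated.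

How high is the climb? The computation returns a 48.3 kcal/mol barrier, and the blind guess of 39.0 kcal/mol for the barrier ended up 9.3 kcal/mol too low. Next comes a 70.3 kcal/mol reaction energy, between the separated, relaxed molecules of both sides. The path was followed from one starting conformer.

What do you see at the saddle point itself? For the bonds and charges, GFN2-xTB yielded the Wiberg bond orders and the charges. The substrate has given up charge at the saddle point, and the bromomethane has taken up charge at the transition state. The optimised structure shows a bond order of 0.69 for O1-C4 at the saddle and a bond order of 0.17 for C4-Br6, beside a bond order of 1.12 for N3-O1.

And the lengths? On the bromide side you find a C4-Br6 length of 1.95 Å at the start of the path and C4-Br6 at 2.73 Å at the transition state. The guess of 2.50 Å for C4-Br6 proved 0.23 Å too short. On the oxygen side you find O1-C4 measuring 1.52 Å at the product end of the path and O1-C4 at 1.69 Å at the saddle. The guess of 1.95 Å for O1-C4 proved 0.26 Å too long. The potential imitates ωB97M-V with def2-TZVPD.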